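`c1ccc(-c2cn[c:1]([N:8]=[N+:4]=[N-:6])[n:5]c2)nc1`

The azide group sits on C1 of a pyrimidine ring and is bonded through N8, with the ring nitrogen N5 next to C1 and a pyridyl group on the ring carbon opposite C1. The step is drawn as `c1ccc(-c2cn[c:1]([N:8]=[N+:4]=[N-:6])[n:5]c2)nc1>>c1ccc(-c2cn[c:1]3[n:8][n:4][n:6][n:5]3c2)nc1`. The step drawn here, read from left to right, is an azide-tetrazole ring closure. The one new bond is N5-N6, which joins the terminal azide nitrogen N6 to N5. The product carries a five-membered tetrazole ring fused to the pyrimidine. The forecaster pictured the azide bending out of its linear shape so that N6 could approach N5. It reasoned that the lone pair of N5 would attack N6. The forecaster argued that N5 should be a modest nucleophile in an electron-poor ring, and it thought that the pyridyl group would withdraw further density and slow the closure. It expected linear azides to resist bending. The forecaster reasoned that the new N5-N6 bond and the tetrazole ring should stabilize the product. It expected the pyrimidine to give up some of its character by sharing the C1-N5 edge. It also expected the electron-poor pyrimidine to destabilize the fused tetrazole relative to the open azide. The forecaster concluded that the step should release some energy.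

Barriers are counted from the reactant at its lowest located minimum; unless something else is named they are given in electronic energy, in the gas phase, at ωB97M-V/def2-TZVP//B3LYP-D3(BJ)/def2-SVP. For the saddle point of this closure, the calculation gives a barrier of 23.6 kcal/mol in electronic energy above the reactant at its lowest located minimum at ωB97M-V/def2-TZVP//B3LYP-D3(BJ)/def2-SVP in the gas phase. The blind forecast of 22.0 kcal/mol for the barrier in electronic energy above the reactant at its lowest located minimum at ωB97M-V/def2-TZVP//B3LYP-D3(BJ)/def2-SVP in the gas phase lies 1.6 kcal/mol under the calculated value and counts as a hit. With zero-point energy included, the saddle point stands at a barrier of 23.1 kcal/mol in electronic energy with zero-point energy above the reactant at its lowest located minimum at ωB97M-V/def2-TZVP//B3LYP-D3(BJ)/def2-SVP in the gas phase. The enthalpy counterpart is a barrier of 22.4 kcal/mol in enthalpy above the reactant at its lowest located minimum at ωB97M-V/def2-TZVP//B3LYP-D3(BJ)/def2-SVP in the gas phase. Free energy brings a barrier of 24.3 kcal/mol in free energy (harmonic, 1 atm) above the reactant at its lowest located minimum at ωB97M-V/def2-TZVP//B3LYP-D3(BJ)/def2-SVP in the gas phase. The treatment of low modes after Grimme places the entropy of each vibration between that of a harmonic oscillator and that of a free rotor, closer to the rotor the softer the vibration, while zero-point energy and enthalpy stay harmonic. Under that treatment the step has a barrier of 23.9 kcal/mol in free energy (low modes after Grimme, 1 atm) above the reactant at its lowest located minimum at ωB97M-V/def2-TZVP//B3LYP-D3(BJ)/def2-SVP in the gas phase. Changing the standard state yields a barrier of 24.3 kcal/mol in free energy (harmonic, 1 M) above the reactant at its lowest located minimum at ωB97M-V/def2-TZVP//B3LYP-D3(BJ)/def2-SVP in the gas phase and a barrier of 23.9 kcal/mol in free energy (low modes after Grimme, 1 M) above the reactant at its lowest located minimum at ωB97M-V/def2-TZVP//B3LYP-D3(BJ)/def2-SVP in the gas phase.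

The closure ends with a reaction energy of 0.3 kcal/mol in electronic energy between the minima at the two ends of the path at ωB97M-V/def2-TZVP//B3LYP-D3(BJ)/def2-SVP in the gas phase. The calculation also holds a reaction energy of 0.3 kcal/mol in electronic energy between the separate, relaxed molecules of the two sides at ωB97M-V/def2-TZVP//B3LYP-D3(BJ)/def2-SVP in the gas phase. Beside these stands a reaction energy of 5.6 kcal/mol in electronic energy between the minima at the two ends of the path at B3LYP-D3(BJ)/def2-SVP in the gas phase. The blind forecast of -5.0 kcal/mol for the reaction energy in electronic energy between the separate, relaxed molecules of the two sides at ωB97M-V/def2-TZVP//B3LYP-D3(BJ)/def2-SVP in the gas phase lies 5.3 kcal/mol under the calculated value.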